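Start with what you can read off the drawing, `CO[B:5](OC)[CH2:6][C:1](C)=[O:4]>>CO[B:5](OC)[O:4][C:1](C)=[CH2:6]`: B5 carries two methoxy groups and the methylene carbon C6, and C6 stands next to the carbonyl carbon C1, which bears a methyl group and the oxygen O4. As drawn, from left to right, this step is a 1,3-shift of boron from carbon to oxygen in an alpha-boryl ketone.

What is the molecule on the left, then? It is a ketone, with C1 double-bonded to O4, a methyl group on one side of C1 and the methylene carbon C6 on the other. C6 links that carbonyl group to boron, so B5 has three neighbours: the two methoxy oxygens and C6. And O4? Its one neighbour is C1, and you will find no bond from it to boron. Both structures hold the same atoms, and neither shows a formal charge.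

Which bonds change? Four of them, all among B5, C6, C1 and O4. B5-O4 forms and B5-C6 breaks. C6-C1 rises to a double bond, and C1-O4 drops to a single bond. What stays as drawn? Look at the two methoxy groups on boron, the methyl group on C1 and the two hydrogens on C6: every bond to these is the same on both sides of the arrow.

So what is new on the right? B5 now bears three oxygens, with O4 as the bridge from boron to C1, and C1 carries its methyl group beside a double bond to the methylene end C6.

Counted from the reactant at its lowest located minimum; in this class one molecule passes through the saddle point; all at B3LYP-D3(BJ)/def2-SVP in the gas phase, the geometries and harmonic frequencies too. The energy that vibrations keep at absolute zero, the zero-point energy, differs between starting point and saddle point: that difference is added. 29.2 kcal/mol in electronic energy, 27.3 kcal/mol with zero-point energy: a correction of -1.9 kcal/mol. 59 reactions of the class are counted: their median correction is -0.8 kcal/mol, and four of five run from -2.0 kcal/mol to -0.1 kcal/mol. Taking 0.8 kcal/mol off the electronic barrier of each of these reactions gave the one with zero-point energy to within 1.2 kcal/mol in at least four cases in five: the margin to keep. What the median correction gives here, 28.4 kcal/mol, misses the computed 27.3 kcal/mol by 1.1 kcal/mol: inside the margin.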